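Notes on this one. Start with what hangs where: in `F[C@H:8]([CH:2]=[CH2:7])[C@H:6](c1ccccc1)[CH:4]=[CH2:9]` fluorine sits on C8 and a phenyl group on C6, and C8 and C6 are bonded to each other. Each of these two carbons also carries a vinyl group: C8 holds C2 and C7, C6 holds C4 and C9. The step as drawn: `F[C@H:8]([CH:2]=[CH2:7])[C@H:6](c1ccccc1)[CH:4]=[CH2:9]>>F/[CH:8]=[CH:2]\[CH2:7][CH2:9]/[CH:4]=[CH:6]/c1ccccc1`. As drawn, from left to right, this step is a Cope rearrangement.

Reading the two sides against each other: C7-C9 forms and C8-C6 breaks. C2-C8 rises to a double bond and C7-C2 drops to a single bond. C6-C4 rises to a double bond and C4-C9 drops to a single bond. Fluorine stays on C8 and phenyl stays on C6, and both of these carbons are double-bonded on the right-hand side. The reacting atoms form a ring of six atoms at the transition state, laid out as a boat, roughly like the boat form of cyclohexane.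

Next, what the forecaster guessed from the structures alone. The forecaster reasoned that phenyl and fluorine would both weaken C8-C6 in the reactant. It reasoned that both groups ending up on double-bonded carbons would favour a saddle point with C8-C6 loosened and C7-C9 still partly formed. C8-C6 should therefore change ahead of C7-C9. The forecaster expected a central transition state. The forecaster judged that phenyl at a breaking bond would bring the boat barrier down, and that fluorine would do so to a smaller degree. It expected one stage, with a single saddle and no intermediate.

Now the path. Unless something else is named, an energy here is an electronic energy at B3LYP-D3(BJ)/def2-SVP in the gas phase and a barrier is counted from the minimum at the reactant end of the path. The bond orders are of Wiberg's kind, in the IAO basis. The two bonds to watch are C7-C9 and C8-C6: at 24% of the stretch of the path in which the bonds change, the electronic energy at B3LYP-D3(BJ)/def2-SVP in the gas phase is 27.8 kcal/mol above the minimum at the reactant end of the path, with C7-C9 at 2.61 Å (bond order 0.09), C8-C6 at 1.98 Å (0.65).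

Where does the transition state lie? 47% of the stretch of the path in which the bonds change lies before the transition state. The blind forecast that the transition state would be central holds: the two forming and breaking bonds have made 47% of their change in bond order at the transition state, on average: by that measure (under 40% early, over 60% late) it is central; where it lies on the way, in per cent of the stretch, is another measure.

How high is the saddle point? The calculation gives a 43.6 kcal/mol barrier at ωB97M-V/def2-TZVP//B3LYP-D3(BJ)/def2-SVP in the gas phase, in electronic energy, above the minimum at the reactant end of the path, and beside it a 33.6 kcal/mol barrier at B3LYP-D3(BJ)/def2-SVP in the gas phase, in electronic energy, above the minimum at the reactant end of the path. The blind forecast of 35.0 kcal/mol for the barrier in electronic energy above the minimum at the reactant end of the path at B3LYP-D3(BJ)/def2-SVP in the gas phase was 1.4 kcal/mol too high, which counts as a hit.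

Do C7-C9 and C8-C6 change together or one after the other? C8-C6 is half changed at 38% of the stretch of the path in which the bonds change. C7-C9 is half changed at 60% of that stretch. The blind forecast that C8-C6 would change before C7-C9 along the path holds: along the path C7-C9 lags behind C8-C6. Turning to the profile as a whole, the forecast that the path would run in one stage holds: the path has a single stage.

Then C7-C9 and C8-C6 once more: at 76% of the stretch of the path in which the bonds change, the electronic energy at B3LYP-D3(BJ)/def2-SVP in the gas phase is 23.8 kcal/mol above the minimum at the reactant end of the path, with C7-C9 at 2.01 Å (bond order 0.71), C8-C6 at 2.52 Å (0.08).

The point at 76% of that stretch is not the path's end: its energy stands 29.2 kcal/mol above the minimum at the product end of the path. The step has a reaction energy of -5.4 kcal/mol at B3LYP-D3(BJ)/def2-SVP in the gas phase, in electronic energy, between the minima at the two ends of the path.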